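Let us go through the bonds in `CCC[C@@H:5]1[CH2:6][CH:4]=[N:8]1>>CCC/[CH:5]=[N:8]\[CH:4]=[CH2:6]` one at a time. C6-C5 breaks. C6-C4 rises to a double bond. N8-C5 rises to a double bond. C4-N8 drops to a single bond. The step drawn here, read from left to right, is a four-electron ring opening of a 1-azetine.

On the left we have a ring of four atoms, C5, C6, C4 and N8, with the double bond between C4 and N8. A propyl chain hangs on C5, and C6 is a methylene, so the two ends of the breaking bond carry different groups. On the right the same atoms form an open chain, with the propyl chain on C5, then N8, C4 and C6 in a row.

What do we want to know? How far does C6-C5 stretch at the saddle point? Do the three bonds that change order keep pace with the break, or does one of them run ahead? Does charge gather at either end of the breaking bond?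

We need a yardstick for this: by bond order is meant the Wiberg bond order in the IAO basis, by charge the IAO charge, at B3LYP-D3(BJ)/def2-SVP. For the stretch, the optimised structures have C6-C5 measuring 1.56 Å at the reactant end of the path and C6-C5 measuring 2.16 Å at the transition state. C6-C5 has covered 46% of the way to its product bond order, and the saddle point shows a bond order of 0.55 for C6-C5. The remaining three bonds on our list carry a bond order of 1.35 for C6-C4, a bond order of 1.34 for N8-C5 and a bond order of 1.59 for C4-N8.

Now the charges at the two ends of the breaking bond. The calculation finds a charge of -0.30 e on C6 at the reactant end of the path and a charge of -0.37 e on C6 at the transition state. At the propyl-bearing end we have a charge of 0.03 e on C5 at the reactant end of the path and a charge of 0.07 e on C5 at the transition state.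

Where does the saddle point lie between reactant and product? The saddle point is central. And how many stages does the path take? The path runs in one stage.

How high is the climb? What follows is electronic energy at ωB97M-V/def2-TZVP on geometries from B3LYP-D3(BJ)/def2-SVP in the gas phase wherever nothing else is named, with each barrier counted from the reactant at its lowest located minimum. Our step needs a barrier of 40.2 kcal/mol in electronic energy above the reactant at its lowest located minimum at ωB97M-V/def2-TZVP//B3LYP-D3(BJ)/def2-SVP in the gas phase.

Does a continuum around the molecule change that picture? Going from the gas phase to a conductor-like polarizable continuum model of acetonitrile at B3LYP-D3(BJ)/def2-SVP, in electronic energy, moves the barrier, counted from the reactant at its lowest located minimum, by 0.2 kcal/mol, which counts as about the same.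

Where does the step end? The open chain lies at a reaction energy of -2.2 kcal/mol in electronic energy between the separate, relaxed molecules of the two sides at ωB97M-V/def2-TZVP//B3LYP-D3(BJ)/def2-SVP in the gas phase.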